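What has to be known before any number? The drawing answers part of it. Take the reaction `COC(=O)[CH:3]=[N+:5]=[N-:9].CC[C:7]#[CH:1]>>CC[C:7]1=[CH:1][C@H:3](C(=O)OC)[N:5]=[N:9]1`. The diazo carbon C3 carries a methoxycarbonyl group and one hydrogen, while the alkyne `[CH:1]#[C:7]CC` carries an ethyl group on C7 and only hydrogen on C1. The second member keeps that alkyne and swaps one molecule: `C[CH:3]=[N+:5]=[N-:9]` stands in place of `COC(=O)[CH:3]=[N+:5]=[N-:9]`, with a methyl group on C3. The group that differs therefore sits directly on an atom that gains a bond. Two bonds form, C3-C1 and N9-C7, a ring of five atoms closes, C1-C7 drops from a triple to a double bond, and C3-N5 drops to a single bond.

What should the swap do to the barrier? The forecaster reasoned that the diazo compound would react mainly by donating from its filled orbital into the empty orbital of the alkyne. It reasoned that the methyl group would push density toward C3 and raise that filled orbital. The forecaster argued that the ester group would pull density out of C3 and lower that orbital. The forecaster expected an extra cost in the ester case, with conjugation partly surrendered at the transition state. The forecaster concluded that the methyl member would have the lower barrier, and it guessed a size for the gap.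

The level is ωB97M-V/def2-TZVP//B3LYP-D3(BJ)/def2-SVP in the gas phase, the energies are given in electronic energy and a barrier is counted from the separated molecules, unless something else is named. The blind forecast that the methyl member would have the lower barrier holds: the barrier in electronic energy above the separated molecules at ωB97M-V/def2-TZVP//B3LYP-D3(BJ)/def2-SVP in the gas phase for the methoxycarbonyl member, 19.5 kcal/mol, is higher than that for the methyl member, 14.8 kcal/mol. On the size of the gap, the blind forecast of 3.0 kcal/mol for the gap by which the methyl member would lie below the other, both barriers taken in electronic energy above the separated molecules at ωB97M-V/def2-TZVP//B3LYP-D3(BJ)/def2-SVP in the gas phase, came out 1.7 kcal/mol too small, which counts as a hit. How far apart, then, do the two members stand? The barrier in electronic energy above the separated molecules at ωB97M-V/def2-TZVP//B3LYP-D3(BJ)/def2-SVP in the gas phase of the methoxycarbonyl member lies 4.7 kcal/mol above that of the methyl member. Is that separation tied to one method? The barrier in electronic energy above the separated molecules at B3LYP-D3(BJ)/def2-SVP in the gas phase for the methyl member, 11.6 kcal/mol, is lower than that for the methoxycarbonyl member, 15.7 kcal/mol.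

What has to be asked of each transition state? Start with the terms: charges are IAO charges and bond orders are Wiberg bond orders in the IAO basis, at B3LYP-D3(BJ)/def2-SVP. Along the path, the transition state is early in both members. And the two forming bonds, C3-C1 at the carbon that bears the group and N9-C7 across the ring? The two members are about the same in the mean share of their change in bond order that the two forming bonds have made and the charge on C7, all at the transition state. How evenly do the bonds change in each member? The synchronicity at the transition state of the methoxycarbonyl member, 0.90, is larger than that at the transition state of the methyl member, 0.83. Where does each step end? The reaction energy in electronic energy between the separate, relaxed molecules of the two sides at ωB97M-V/def2-TZVP//B3LYP-D3(BJ)/def2-SVP in the gas phase for the methoxycarbonyl member, -48.6 kcal/mol, is higher than that for the methyl member, -59.4 kcal/mol.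

What sits on the atom that bears the group? The charge on C3 at the transition state of the methoxycarbonyl member, -0.17 e, is more negative than that at the transition state of the methyl member, -0.12 e. And on the terminal nitrogen, the atom at the opposite end of the diazo unit? The charge on N9 at the transition state of the methoxycarbonyl member, -0.07 e, is more positive than that at the transition state of the methyl member, -0.12 e. Does the charge on N9 at the transition state go along with the barrier in this pair?

In this pair the lower barrier in electronic energy above the separated molecules at ωB97M-V/def2-TZVP//B3LYP-D3(BJ)/def2-SVP in the gas phase goes with the more negative charge on N9 at the transition state.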